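In `CC(C)[C:3](=[O:5])[Si:4](C)(C)C>>CC(C)[C:3][O:5][Si:4](C)(C)C`, Si4-O5 forms and Si4-C3 breaks, while C3-O5 drops to a single bond in the same step. The silicon atom passes in this way from the carbon of a carbonyl unit to its oxygen. The reactant is a neutral carbonyl compound with silicon attached directly to the carbonyl carbon: C3 carries a double bond to O5, a single bond to Si4 and a single bond to the branching carbon of an isopropyl group. C3 bears no hydrogen. Si4 carries three methyl groups beside its bond to C3, and O5 is a terminal oxygen with no other substituent. What is new in the product is an oxygen joined to two atoms, C3 and Si4, and a neutral carbene centre at C3, which now bears only the isopropyl group and O5.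

A card (the numbers of one class's reactions, counted together) of this reaction's class rests on 48 reactions that we have computed ourselves; each is, as drawn, a 1,2-shift of silicon from carbon to oxygen in an acylsilane; all of them start from an acylsilane with three hydrogens or three methyl groups on silicon, or an acetylsilane with two hydrogens and a carbon group on silicon. At ωB97M-V/def2-TZVP//B3LYP-D3(BJ)/def2-SVP in the gas phase, all energies are electronic; a barrier counts from the minimum at the reactant end of the path. The card's median barrier is 29.3 kcal/mol, and eight of ten of its barriers lie between 27.7 kcal/mol and 30.5 kcal/mol. The card's test on itself: each member is left out in turn and given the median of the others; the mean absolute error is 0.9 kcal/mol, and 85% of the estimates lie within two kcal/mol. Estimated from the other members alone, this reaction's barrier is 29.3 kcal/mol. For this reaction the calculation gives a barrier of 29.1 kcal/mol. Against the card's middle eight tenths this barrier lies inside the span. 0.2 kcal/mol too high: so the estimate came out, a miss smaller than the card's mean error of 0.9 kcal/mol. At the saddle point, Si4-O5: between 1.81 Å and 1.89 Å in eight of ten of the card's reactions, 1.84 Å by the card's estimate, 1.87 Å in the calculation; Si4-C3: between 2.04 Å and 2.09 Å in eight of ten of the card's reactions, 2.06 Å by the card's estimate, 2.06 Å in the calculation.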